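How high is the barrier for turning an amide about its carbon-nitrogen bond when the nitrogen sits in a ring? I have two drawings to work from: `[N:1]1([CH2:2]C2(CCN(Cc3ccc(cc3)Cl)CC2)OC[CH2:4]1)[C:3]([c:7]1[cH:5]ccnc1)=[O:6]`, case A, and `Clc1ccc2c(c1)nccc2NCCN1C[CH2:9][N:12]([C:8]([C:13](=O)N)=[O:11])[CH2:10]C1`, case B. In each the step is a rotation about the bond from carbon to nitrogen of a tertiary amide. What is alike at the moving part: the nitrogen belongs to a ring and carries a carbonyl carbon, with N1 in a morpholine ring and N12 in a piperazine ring. What differs: C3 bears a pyridine ring through C7, whereas C8 bears another carbonyl, C13, which ends in a primary amide. The ring neighbours of N1 also differ, with C2 joined to the spiro carbon shared with a piperidine ring and C4 joined to a methylene on the ring oxygen. Further out, case A has a chlorobenzyl group on the piperidine nitrogen, and case B runs from the other piperazine nitrogen through an ethylene chain and an amine nitrogen to a chloroquinoline. The origin of both geometries and energies is a neural network potential, OrbMol v2. In each molecule I track the two ring carbons on the nitrogen, the axis bond and the group on the carbonyl carbon.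

Start with case A. In the form it leaves C4 of case A stands on the side of O6, and in the form it reaches C2 does. The torsion O6-C3-N1-C4 of case A is about 0° in the form it leaves, 64° at the transition state and about 165° in the form it reaches. The torsion angle O6-C3-N1-C2 of case A is about -155° in the form it leaves, -58° in the transition structure and about -5° in the form it reaches. At the saddle point C4 and C2 of case A straddle the carbonyl plane and lean toward O6. Now the bonds and the nitrogen along the path. C3-N1 of case A goes from 1.36 Å in the form it leaves to 1.44 Å at the saddle point and to 1.36 Å in the form it reaches. In the form it leaves the sum of the three bond angles at N1 of case A is 356°, at the saddle point about 330°, in the form it reaches 360°. C3-O6 of case A reads 1.21 Å at the transition state, against 1.22 Å in the form it leaves and 1.22 Å in the form it reaches. Then the pyridine side. A turn about C3-C7 of case A comes with the motion. The departure from flat about C3-C7 of case A reads about 0° at the saddle, against about 50° in the form it leaves and about 50° in the form it reaches. C3-C7 of case A goes from 1.50 Å in the form it leaves to 1.49 Å in the transition state and to 1.50 Å in the form it reaches. Values are gas-phase electronic energy, measured from the starting minimum. The energies open with a climb of 14.9 kcal/mol to the saddle point for case A. A single starting conformer stands behind each barrier. Counted from the start, the final form of case A is 2.2 kcal/mol higher. Subtracting leaves a return barrier of case A of 12.7 kcal/mol. The potential imitates ωB97M-V in def2-TZVPD.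

Now the piperazine amide, where each ring carbon on N12 is a methylene. C9 and C10 of case B trade places: C9 is on the side of O11 in the form it leaves, C10 in the form it reaches. C9 and C10 of case B are alike in the drawing, so any gap between the ends comes from the shape of the rest. C8-N12 of case B is 1.35 Å in the form it leaves, 1.41 Å at the saddle and 1.35 Å in the form it reaches. The group joined through C13-C8 of case B turns as well. The same count gives a saddle point 21.2 kcal/mol above the start for case B. Each molecule has one computed saddle point here, and more may exist. The end minus the start of case B comes to 0.0 kcal/mol, and the two count as level. The barrier of case B is 6.3 kcal/mol higher than that of case A. On the drawings, the carbonyl carbons carry a pyridine ring and a carbonyl group, and the nitrogens sit in a morpholine ring and a piperazine ring. These are different molecules, so a gap in barrier need not come from the axis alone.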